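The reactant end of the path holds the molecule as the left side of the reaction draws it, with every bond in its starting place: `C[C:9](=[S:2])[O:7][c:1]1ccc(C(=O)C(F)(F)F)cc1>>C[C:9]([S:2][c:1]1ccc(C(=O)C(F)(F)F)cc1)=[O:7]`. The step drawn here, read from left to right, is a 1,3 shift of an aryl group from oxygen to sulfur in O-aryl thiono compounds.

On the left, O7 joins two carbons. One is C1, a member of the six-membered benzene ring. The other is C9, which carries a methyl group and a double bond to S2. Opposite C1 on the ring stands a trifluoroacetyl group, whose carbonyl carbon bears a trifluoromethyl group. On the right, the same ring is attached through C1 to S2, and C9 carries the methyl group, a single bond to S2 and a double bond to O7. The two structures are isomers: the same atoms, joined differently. S2 and O7 are bonded to C9 on both sides of the reaction, and C1 is the atom that changes partner. C1-S2 forms and C1-O7 breaks. O7-C9 rises to a double bond, and C9-S2 drops to a single bond. The methyl group, the trifluoroacetyl group and the remaining ring bonds are drawn alike on both sides.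

Following C1 along the path takes two measures. What follows is electronic energy at B3LYP-D3(BJ)/def2-SVP in the gas phase, with each barrier counted from the minimum at the reactant end of the path, wherever nothing else is named. In the same way, bond orders are Wiberg bond orders in the IAO basis. Along the path the bonds change in one stage.

The bonds to read at C1 are C1-S2 and C1-O7: once 24% of the stretch of the path in which the bonds change lies behind, the electronic energy at B3LYP-D3(BJ)/def2-SVP in the gas phase has come to 26.6 kcal/mol above the minimum at the reactant end of the path; C1-S2 measures 2.39 Å (bond order 0.23), C1-O7 measures 1.55 Å (0.81).

Where on the path does the transition state lie? 50% of the stretch of the path in which the bonds change lies before the transition state.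

How high does it stand? The calculation gives a 38.2 kcal/mol barrier in electronic energy above the minimum at the reactant end of the path at B3LYP-D3(BJ)/def2-SVP in the gas phase, with a 39.8 kcal/mol barrier in electronic energy above the minimum at the reactant end of the path at ωB97M-V/def2-TZVP//B3LYP-D3(BJ)/def2-SVP in the gas phase beside it.

What do C1-S2 and C1-O7 measure at the top of the climb? once 50% of the stretch of the path in which the bonds change lies behind, the electronic energy at B3LYP-D3(BJ)/def2-SVP in the gas phase has come to 38.2 kcal/mol above the minimum at the reactant end of the path; C1-S2 measures 2.23 Å (bond order 0.58), C1-O7 measures 1.82 Å (0.47).

How much of their change have the bonds at C1 made at the transition state? Early or late is judged here by the bond orders: on average the two forming and breaking bonds have come 53% of their way at the transition state (early under 40%, late over 60%), which makes it central; the place on the way, in per cent of the stretch, is a second measure.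

On the second flank of the profile, the atoms to look at around C1 are again S2 and O7: once 99% of the stretch of the path in which the bonds change lies behind, the electronic energy at B3LYP-D3(BJ)/def2-SVP in the gas phase has come to 9.4 kcal/mol above the minimum at the reactant end of the path; C1-S2 measures 1.91 Å (bond order 0.96), C1-O7 measures 2.28 Å (0.04).

From the point at 99% of that stretch the energy has 20.2 kcal/mol yet to fall to the minimum at the product end of the path. The step has a reaction energy of -10.8 kcal/mol in electronic energy between the minima at the two ends of the path at B3LYP-D3(BJ)/def2-SVP in the gas phase.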